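`n1oc(CCC)[cH:6][c:5]1[C:3]([N:8]([CH:4]1CCCCC1)[CH:2]1CCC[CH2:1]1)=[O:7]`

A cyclopentyl group and a cyclohexyl group share the amide nitrogen N8, joined through their ring carbons C2 and C4, and the carbonyl carbon C3, which bears O7, is bonded to C5 of an isoxazole ring: `n1oc(CCC)[cH:6][c:5]1[C:3]([N:8]([CH:4]1CCCCC1)[CH:2]1CCC[CH2:1]1)=[O:7]`. C5 is the ring carbon bonded to the ring nitrogen, its other neighbour C6 carries a hydrogen, and a propyl chain stands on the ring carbon bonded to the ring oxygen. The moving part is the bond C3-N8. No bond forms or breaks: this is a turn about the bond from carbon to nitrogen in a tertiary amide. The side of O7 is held by C2 in the starting form and by C4 in the final form. Behind both geometries and energies stands a neural network potential, OrbMol v2.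

The forecast began from the drawing alone. It took C3-N8 to hold partial double-bond character, with the lone pair of N8 spread into the carbonyl, and it reasoned that rotation had to break this conjugation, leaving the nitrogen pyramidalised at the saddle point with its lone pair roughly perpendicular to the carbonyl pi system. The branched rings on N8, one pressing on O7 and the other on the isoxazole, seemed to lose part of their strain on twisting, which argued for a barrier below that of a simple dimethyl amide, while the electron-withdrawing isoxazole pushed it back up a little and could also turn out of the amide plane to ease contact. The gas phase offered no polar stabilisation of the planar form, and this too kept the barrier modest. For the end states, the forecaster judged cyclohexyl the slightly bulkier group, better placed on the less crowded side near O7, and took the final form to lie very slightly lower. At the saddle point, the lost conjugation, helped by steric strain, was taken to stretch C3-N8 appreciably.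

The calculation takes over with the energies. Gas-phase electronic energy is meant, measured from the starting form. The path climbs to a saddle point 11.3 kcal/mol above the start. The barrier comes from one initial conformer. The profile also holds a return barrier of 9.2 kcal/mol. The step ends 2.1 kcal/mol above its start. The guess for the barrier, 14.5 kcal/mol, proved 3.2 kcal/mol too high. On the end minus the start the forecaster said -0.3 kcal/mol, which is 2.4 kcal/mol too low. The potential was fitted to ωB97M-V/def2-TZVPD.

The geometry runs through the same stations along the path. C3-N8 runs from 1.35 Å in the starting form to 1.42 Å at the top of the barrier and to 1.35 Å in the final form. For the axis at the transition state the guess came to 1.44 Å, 0.02 Å too long. The sum of the three bond angles at N8 moves from 359° through about 345° at the top of the barrier to 360°. Just one of the two ways over the top was calculated. Two torsions trace the passage of the ring carbons on N8 past the carbonyl oxygen. The torsion angle O7-C3-N8-C4 goes from about 175° through 69° at the top of the barrier to about 10°. At the top of the barrier the dihedral angle O7-C3-N8-C2 comes to -71°; it is about 5° in the starting form and about -160° in the final form. At the top of the barrier both groups on N8 lean toward O7, one on each face of the carbonyl plane. The motion also reaches the isoxazole on C3 and the cyclopentyl ring, where C1 is the ring carbon bonded to C2. A turn about C5-C3 comes with the motion; the twist about C5-C3 (zero when flat) is about 85° in the starting form, about 0° at the top of the barrier and about 60° in the final form. The group joined through N8-C2 turns as well; in the starting form the torsion angle C3-N8-C2-C1 is about -70°, at the top of the barrier -63°, in the final form about -5°.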